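`CC(C)[C:5]1=[C:8](Cl)[C:7](=[O:4])[C:10](=[O:6])[O:9]1>>CC(C)[C:5]([C:8](Cl)=[C:7]=[O:4])=[O:9].[C-:10]#[O+:6]`

`CO[C:5]1=[C:8](Cl)[C:7](=[O:4])[C:10](=[O:6])[O:9]1>>CO[C:5]([C:8](Cl)=[C:7]=[O:4])=[O:9].[C-:10]#[O+:6]`

One class holds both reactions shown: taken from left to right as drawn, either one is a loss of carbon monoxide from a furan-2,3-dione to an alpha-oxoketene.

One group is swapped between the two drawings: the isopropyl member carries an isopropyl group on C5, the methoxy member a methoxy group on the same carbon. On the left-hand side of each reaction stands a single molecule, a five-membered ring of O9, C5, C8, C7 and C10, with chlorine on C8 and carbonyl oxygens O4 on C7 and O6 on C10. On the right-hand side stand two molecules: carbon monoxide, made of C10 and O6, and an open chain in which C5 bears O9 as a carbonyl oxygen, C8 bears the chlorine, and C8, C7 and O4 make up the ketene unit. The bonds O9-C10 and C10-C7 are lost. No new link between two separate atoms appears, but bonds between atoms already joined change as drawn: C5-O9 rises to a double bond, C7-C8 rises to a double bond, C10-O6 rises to a triple bond, and C8-C5 drops to a single bond. On both sides the changed group sits directly on C5, an atom whose bonds change. C5 stands next to O9, one end of the lost O9-C10 bond.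

Reactants and products keep the structures optimised at B3LYP-D3(BJ)/def2-SVP, where their harmonic frequencies are computed as well; neither the level nor the medium changes: each number is a reaction energy at B3LYP-D3(BJ)/def2-SVP in the gas phase; a reaction energy is, for both members, the difference between the separate, relaxed molecules of the two sides, left-hand side subtracted from right-hand side; which member has the lower, that is the more negative, reaction energy is said only for differences above 1.0 kcal/mol; the conditions behind a free energy are an ideal gas at 1 atm for each molecule, and 298.15 K; where one molecule becomes two, vibration is traded for the free motion of a further molecule, and the entropy so gained puts the reaction energy in free energy below the electronic one.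

The isopropyl member has a reaction energy of 25.3 kcal/mol in electronic energy, the methoxy member one of 12.9 kcal/mol; the difference comes to 12.4 kcal/mol, and the lower value belongs to the methoxy member.

The reaction energies in free energy are 10.2 kcal/mol (the isopropyl member) and -2.2 kcal/mol (the methoxy member); the two differ by 12.4 kcal/mol, with the methoxy member the lower.

Subtracting the isopropyl member's reaction energy from the methoxy member's gives the energy of a formal exchange: the methoxy member's reaction forwards, the isopropyl member's backwards.

From electronic energy to free energy, -15.1 kcal/mol is the shift of the isopropyl member's reaction energy and -15.1 kcal/mol that of the methoxy member's: the difference stays at -12.4 kcal/mol, the same to the tenth.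

For 341 pairs from 235 reactions of the class, a pair's difference changes by a median of 0.3 kcal/mol, against 15.7 kcal/mol for a reaction energy alone, both as sizes; in eight pairs out of ten the change is 0.6 kcal/mol or less; ranking is possible in electronic energy for 196 pairs: in free energy the ranking comes out the same in 188, opposite in none, too close to call in 8; this pair is part of that count.

If the pair is a new one of this class, the difference in electronic energy is kept as the estimate in free energy, with 0.6 kcal/mol either way covering eight cases out of ten; of the 196 ranked pairs the ranking survives in 188; one reaction energy alone shifts by 15.7 kcal/mol in the median, at least double the 0.3 kcal/mol of a difference; the accuracy of the harmonic treatment is not what these counts test.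

In this pair the difference is the same to the tenth at both settings, within the rule's 0.6 kcal/mol; in electronic energy as in free energy, the lower reaction energy belongs to the methoxy member.

How often such an estimate holds was counted on some computed cases of the class; for further cases it may hold less often.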